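`C[C:7](Cl)=[C:1]=O.CC(C)C=[C:3]=[O:2]`

The bonds to be made and broken are named by the labels on C7, C1, C3 and O2 in the drawn reaction: `C[C:7](Cl)=[C:1]=O.CC(C)C=[C:3]=[O:2]>>CC(C)/C=[C:3]1/[C@@:7](C)(Cl)[C:1](=O)[O:2]1`. The step drawn here, read from left to right, is a [2+2] cycloaddition of two ketenes to a 4-alkylidene beta-lactone (the diketene type).

The left partner, `C[C:7](Cl)=[C:1]=O`, is a ketene. Its C7 carries a methyl group and a chlorine atom, C7 is double-bonded to C1, and C1 is double-bonded to its oxygen. The right partner, `CC(C)C=[C:3]=[O:2]`, is a ketene too. Its central carbon is C3, double-bonded on one side to O2 and on the other to a carbon that bears one hydrogen and an isopropyl group. So the isopropyl group sits one atom away from C3, and the methyl group and the chlorine sit directly on C7. C3 carries no substituent of its own beyond its two double bonds. The same goes for C1, whose only neighbours are C7 and its oxygen.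

Now read across the arrow. C7-C3 forms, joining the carbon with the methyl group and the chlorine to the central carbon of the isopropyl ketene. C1-O2 forms, joining the central carbon of the chlorinated ketene to the oxygen of the isopropyl ketene. Those are the two new bonds. Nothing is cut outright in the drawing: C7-C1 drops to a single bond, and C3-O2 drops to a single bond.

The product, `CC(C)/C=[C:3]1\[O:2][C:1](=O)[C@:7]1(C)Cl`, holds a four-membered ring with one oxygen in it. Going round that ring, one passes C3, C7, C1 and O2. C1 keeps its own oxygen as a carbonyl group, and it is now bonded to O2, so the drawn product has an ester link running from C1 through O2 to C3. C3 keeps its double bond to the carbon bearing the isopropyl group, and that double bond now stands outside the ring. C7 ends up with four different groups on it: the methyl group, the chlorine, C1 and C3. It is a stereocentre in the product, drawn as one configuration.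

A bond's progress is the share made of its change in Wiberg bond order from end to end of the path; the energies, electronic, in the gas phase, at B3LYP-D3(BJ)/def2-SVP, count from the complex of the two partners. The barrier comes to 20.5 kcal/mol, the reaction energy to -29.9 kcal/mol. The saddle point in numbers: C7-C3 1.78 Å (bond order 0.56) and C1-O2 2.58 Å (bond order 0.10). The 251 steps of its class, computed alike, have a median of 33% for how far the two forming bonds have come at the saddle point, and eight of ten lie between 26% and 44%; here it is 33% on the mean: this step lies inside that span. Of these steps the half with a reaction energy of -30.8 kcal/mol or under has its saddle points at a median of 28%, the other half at 39%: in this class the bonds have come less far at the saddle points of the more downhill steps; this step is of the less downhill half. Three classes, computed alike and ordered by their median reaction energies, each with that median and, behind it, the median of how far the bonds have come at its saddle points: 67 steps of the kind an allylboration of an aldehyde: -36.4 kcal/mol, 38%; this step's own class, 251 steps: -30.8 kcal/mol, 33%; 409 steps of the kind a retro-hetero-Diels-Alder loss of carbon dioxide from a 3,6-dihydro-2-pyranone to a diene: -0.4 kcal/mol, 53%. In 97 of every 100 steps of this step's class the bond that stands in C7-C3's place is further along at the saddle point than the one in C1-O2's, in 0 the other way round; in 3 the two are level or no call can be made; in this step C7-C3 is the further along.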